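`C[CH2:8][N:7]1[CH2:2][CH2:3][N:5]([CH:6]2CCN(C(=O)COc3ccc4c(c3)CCC4=O)CC2)[CH2:1][CH2:4]1`

Start with the rings, reading from the left. A piperazine ring carries an ethyl group on N7, and on N5 it holds a piperidine ring, attached through that ring's carbon C6. The piperidine nitrogen carries an amide, and its carbonyl leads through a methylene and an ether oxygen to the benzene ring of an indanone, whose ketone ring is fused to it. Here is the whole molecule: `C[CH2:8][N:7]1[CH2:2][CH2:3][N:5]([CH:6]2CCN(C(=O)COc3ccc4c(c3)CCC4=O)CC2)[CH2:1][CH2:4]1`. What happens here is a piperazine ring leaving its chair. Follow the atoms that fold, C2-C3-N5-C1-C4-N7, and return to C2 through the bond N7-C2. The ring carbons carry hydrogens alone, and the substituents sit on the nitrogens, C8 on N7 and C6 on N5. A neural network potential named OrbMol v2 provided both energies and geometries. The drawing leaves you several questions. Where do the substituents stand at the start? C6 on N5 is equatorial and C8 on N7 is equatorial in the starting chair. Which shapes lie at the ends of the motion? A chair lies at the start and a twist-boat at the end. What happens at the nitrogen with the ethyl group, is it pressed toward a flat arrangement? The sum of the three bond angles at N7 goes from about 340° in the chair to 348° at the saddle point and to about 345° in the twist-boat. And the nitrogen under the piperidine ring, does it follow? The sum of the three bond angles at N5 goes from about 335° in the chair to 333° in the transition state and to about 335° in the twist-boat. How deep is the ring's fold along the way? At the saddle point the ring's puckering amplitude comes to 0.61 Å; it is 0.59 Å in the chair and 0.72 Å in the twist-boat. What does the motion cost you? Counting starts at the starting form, with gas-phase electronic energy. Leaving the chair, the ring has to cross a barrier of 11.5 kcal/mol. One initial conformer stands behind the barrier. Now compare the ends of the path. Counted from the start, the final form is 8.0 kcal/mol higher. The potential approximates ωB97M-V in def2-TZVPD. Seen from the twist-boat, the saddle point stands at a barrier of 3.5 kcal/mol for the way back. This is the first leg of a ring inversion; the way on to the other chair was not computed.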